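Notes to self on this one. The forecaster saw the structures, the bonds that change, the level, the medium and what was asked, and it saw no number of the calculation.

The step as drawn: `c1ccc([C@@H:6]([CH:1]=[CH2:8])[S:4][C:9]#[N:5])nc1>>c1ccc(/[CH:6]=[CH:1]/[CH2:8][N:5]=[C:9]=[S:4])nc1`.

The step drawn here, read from left to right, is a [3,3]-sigmatropic rearrangement of an allylic cyanate or thiocyanate to an isocyanate or isothiocyanate.

Reading the drawing: C6 is bonded to S4, to C1 and to the pyridine ring, and C1-C8 is the alkene. S4 is bonded to C9, and C9 carries N5 in the cyano group. N5-C8 forms and S4-C6 breaks in the same step. C6-C1 rises to a double bond and C1-C8 drops to a single bond, so the new alkene stands next to the pyridine ring, while S4-C9 rises to a double bond and N5-C9 drops from a triple to a double bond. Going round C6, C1, C8, N5, C9 and S4 gives the ring of six atoms that the reacting atoms form at the transition state.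

The forecaster reasoned that the pyridine ring on C6 would stabilize positive character there during the cleavage of S4-C6, and that this should lower the barrier. It reasoned that the conjugated alkene and the isothiocyanate group would both put the product end downhill. The forecaster concluded that the transition state should be early. S4-C6 would then be stretched only in part, and N5-C8 would still be long. The forecaster guessed a barrier from the help of the ring, and it guessed one length for each of the two bonds.

On to the calculation. Here the level is ωB97M-V/def2-TZVP//B3LYP-D3(BJ)/def2-SVP in the gas phase, energies are told in electronic energy and a barrier is measured from the minimum at the reactant end of the path, save where something else is named. The located saddle point has a single imaginary frequency of 207i cm-1. The path runs in one stage. The height of that saddle comes out as a 23.3 kcal/mol barrier in electronic energy above the minimum at the reactant end of the path at ωB97M-V/def2-TZVP//B3LYP-D3(BJ)/def2-SVP in the gas phase. The blind forecast of 23.0 kcal/mol for the barrier in electronic energy above the minimum at the reactant end of the path at ωB97M-V/def2-TZVP//B3LYP-D3(BJ)/def2-SVP in the gas phase turned out 0.3 kcal/mol too low, which counts as a hit. Across the whole step the calculation finds a reaction energy that comes to -7.0 kcal/mol in electronic energy between the minima at the two ends of the path at ωB97M-V/def2-TZVP//B3LYP-D3(BJ)/def2-SVP in the gas phase.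

Geometry next. Take the breaking bond, which stands with S4-C6 at 1.90 Å at the reactant end of the path and then reaches S4-C6 at 2.66 Å at the transition state. The forecast of 2.40 Å for S4-C6 turned out 0.26 Å too short. For the forming bond the optimised structures give N5-C8 at 1.43 Å at the product end of the path and N5-C8 at 2.25 Å at the transition state. The forecast of 2.20 Å for N5-C8 turned out 0.05 Å too short, which counts as a hit. As for the motion across the barrier, N5-C8 makes up 77% of the stretching of the two forming and breaking bonds in the imaginary mode, and S4-C6 makes up 23% of the stretching of the two forming and breaking bonds in the imaginary mode.

The charges are IAO charges and the bond orders are of Wiberg's kind, in the IAO basis, at B3LYP-D3(BJ)/def2-SVP. The two bonds in question show an S4-C6 bond order of 0.28 at the transition state and an N5-C8 bond order of 0.24. Along the allyl chain the structure has a C6-C1 bond order of 1.43 and a C1-C8 bond order of 1.50. On the other side, around the cyano carbon, there is a C9-S4 bond order of 1.49 and an N5-C9 bond order of 2.44. Counted against the two ends of the path, S4-C6 stands at 68% of its change in bond order, and N5-C8 stands at 24% of its change in bond order. Along the path N5-C8 lags behind S4-C6. The two forming and breaking bonds have made 46% of their change in bond order on average at the transition state. The blind forecast that the transition state would be early does not hold: this is a central transition state.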